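Notes to self on one radical step. Start with the groups. In `O(Cc1n(c(=O)[cH:5][c:9](N2CCNCC2)n1)C)c1cccc(c1)C#N.[CH3:4]>>N#Cc1cc(ccc1)OCC1N(C(=O)[C@H:5]([C:9](N2CCNCC2)N=1)[CH3:4])C`, C5 carries one hydrogen and sits between C9 and the ring carbonyl carbon, while C9 carries a piperazine nitrogen and is bonded to a ring nitrogen. Across the ring, the other nitrogen carries a methyl group, and the carbon between the two nitrogens carries a methylene linked through oxygen to a benzene ring with a cyano group.

The change drawn is an attack of a small carbon radical at a carbon of a six-membered aromatic ring.

One bond forms: C5-C4, joining the methyl carbon to C5. No bond breaks as drawn, and the hydrogen on C5 stays. C9-C5, an aromatic ring bond in the substrate, drops to a single bond in the product. There, C5 bears both the hydrogen and the new methyl group, and C9 is the radical carbon.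

How far apart are C5 and C4 at the transition state, and how long is the ring bond there? The computed structure shows a C5-C4 separation of 2.26 Å at the saddle point and C9-C5 measuring 1.39 Å in the transition state. For comparison, the ring bond stands at C9-C5 measuring 1.37 Å at the path's reactant end, and C9-C5 measuring 1.50 Å at the end of the path. The new bond comes to C5-C4 measuring 1.54 Å at the product end of the path.

Now the energies: how high is the barrier, and where do the two sides lie? For these, energies are gas-phase electronic energy, measured from the separated molecules. A neural network potential named OrbMol v2 yielded both energies and geometries. The step has a 5.5 kcal/mol barrier. Next comes a reaction energy of -29.1 kcal/mol between the isolated, relaxed molecules of the two sides. One initial conformer stands behind the barrier. The potential imitates ωB97M-V with def2-TZVPD. To agree with DFT on similar steps, the energy of the separated reactants was raised by four tenths of a kcal/mol.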